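`COC/[CH:4]=[CH:1]\[CH2:5][O:2][CH:9]=[CH2:6]`

C6-C4 has to form and O2-C5 has to break, one new carbon-carbon bond for one lost carbon-oxygen bond, in the same step. Reactant: `COC/[CH:4]=[CH:1]\[CH2:5][O:2][CH:9]=[CH2:6]`, plain form `C=COC/C=C\COC`. It is an open chain, with no ring as drawn. O2 is the ether oxygen in the middle, bonded to two different carbons. On one side sits C9, which has a double bond to the methylene end C6: that is the vinyl part. On the other side sits the methylene carbon C5, joined to C1, and C1 has a double bond to C4: that is the allyl part. C4 is the outer end of the allyl part and bears one hydrogen and the methoxymethyl group. That group is the sole substituent; C1 and C9 each carry one hydrogen. The double bond between C1 and C4 is drawn cis, with the methoxymethyl group and C5 on the same side.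

Counting along the chain from C4 through C1, C5, O2 and C9 to C6 gives six atoms, and these reacting atoms form a ring at the saddle point. C9-O2 rises to a double bond. C5-C1 rises to a double bond. C6-C9 drops to a single bond. C1-C4 drops to a single bond.

Product: `COC[C@H:4]([CH2:6][CH:9]=[O:2])[CH:1]=[CH2:5]`, plain form `C=C[C@@H](CC=O)COC`. It is again an open chain. O2 is now the carbonyl oxygen of an aldehyde, C9 is the aldehyde carbon, and C6 is a methylene group linking C9 to C4. C1 and C5 now make up a vinyl group on C4, with C5 as its methylene end. C4 keeps its hydrogen and the methoxymethyl group, so it carries four different groups: hydrogen, methoxymethyl, vinyl and the aldehyde arm through C6. It is a stereocentre in the product, drawn with one configuration.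

As drawn, this reaction is a Claisen-type [3,3]-sigmatropic rearrangement of an allyl vinyl or allyl aryl ether, sulfide or amine; a card of that class is counted over 49 such reactions that we have computed ourselves, each with a path that joins its two ends; all of them are computed here along the path that passes through a boat-shaped saddle point, start from a 6-substituted allyl vinyl ether, and vary in the (Z) group on the end carbon of the allyl part. A barrier counts from the minimum at the reactant end of the path; all energies are electronic, at ωB97M-V/def2-TZVP//B3LYP-D3(BJ)/def2-SVP in the gas phase. From 37.4 kcal/mol to 41.1 kcal/mol run the middle eight tenths of the card's barriers; the median of all is 39.8 kcal/mol. With each member left out in turn, the median of the others misses its barrier by 1.4 kcal/mol on the mean and comes within two kcal/mol for 82% of them. Left out in its turn, this reaction is given 39.8 kcal/mol. Its calculated barrier is 37.5 kcal/mol. This barrier lies at the lower edge of the span in which eight of ten of the card's barriers lie. The estimate came out 2.3 kcal/mol too high, a miss larger than the card's mean error of 1.4 kcal/mol. At the saddle point, C6-C4 measures 2.44 Å to 2.52 Å in eight of ten of the card's reactions, 2.49 Å by the card's estimate and 2.44 Å in the calculation; O2-C5 measures 1.97 Å to 2.10 Å in eight of ten of the card's reactions, 2.03 Å by the card's estimate and 1.97 Å in the calculation. The saddle point is central, judged by how far the bond changes have come.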